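`N#Cc1ccc([C:2]([O:7][CH2:5][C:3]#[CH:6])=[CH2:4])cc1`

C4-C6 has to be made and O7-C5 has to be broken in `N#Cc1ccc([C:2]([O:7][CH2:5][C:3]#[CH:6])=[CH2:4])cc1>>N#Cc1ccc([C:2](=[O:7])[CH2:4][CH:6]=[C:3]=[CH2:5])cc1`.

The step drawn here, read from left to right, is a propargyl Claisen-type [3,3]-sigmatropic rearrangement to an allene.

Notes to self, reading the left side. C2 is the hub of the reactant: it carries the aryl ring, a single bond to O7 and a double bond to C4, and C4 is a terminal methylene with two hydrogens. This part is an enol ether with the aryl ring on its oxygen-bearing carbon. O7 has a second single bond, to C5, a methylene with two hydrogens. C5 is joined by a single bond to C3, and C3 is triple-bonded to C6, the terminal alkyne carbon with one hydrogen. The oxygen therefore links a vinyl unit and a propargyl unit. The aryl ring is a six-membered benzene ring with a cyano group on the carbon opposite the one bonded to C2. No bond of the ring or the cyano group changes, and no hydrogen changes its carbon.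

The chain to keep in view runs C4, C2, O7, C5, C3, C6. At the saddle point these reacting atoms form a ring of six atoms. C4 and C6 are the two ends of the chain, and they are the carbons of the new bond.

Four further bonds change in the same step. C2-O7 rises to a double bond. C4-C2 drops to a single bond. C5-C3 rises to a double bond. C3-C6 drops to a double bond.

New in the product are a ketone at C2 and O7 and an allene across C6, C3 and C5, linked through C4, now a methylene between C2 and C6. C6 bears one hydrogen, C3 bears none, and C5 is a terminal methylene.

B3LYP-D3(BJ)/def2-SVP for energies, geometries and harmonic frequencies alike, an ideal gas at 298.15 K and 1 atm; in this class one molecule passes through the saddle point, and barriers count from the reactant at its lowest located minimum.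

Added here are the changes in zero-point energy and thermal enthalpy and the entropy term, which is minus the temperature times the change in entropy.

In electronic energy 24.3 kcal/mol, in free energy 23.7 kcal/mol: this reaction's correction comes to -0.6 kcal/mol.

Over 177 counted reactions of the class: a median of -0.6 kcal/mol, -1.4 kcal/mol to +0.5 kcal/mol for four in five; here it lies inside that range.

What to try on a further reaction of the class: take off 0.6 kcal/mol, allow a margin of 1.1 kcal/mol; at least four cases in five stayed inside that.

Here: 23.7 kcal/mol with the median correction, 23.7 kcal/mol by the calculation: 0.0 kcal/mol apart, inside the margin.

How often such an estimate holds was counted on some computed cases of the class; for further cases it may hold less often.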